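The 1,3-dioxolan-2-yl member: `C[CH2:6][OH:3].FC(F)(F)[C:1](C1OCCO1)=[O:2]>>C[CH:6]=[O:3].FC(F)(F)[C@H:1](C1OCCO1)[OH:2]`. The ethyl member: `C[CH2:6][OH:3].CC[C:1](C(F)(F)F)=[O:2]>>C[CH:6]=[O:3].CC[C@H:1](C(F)(F)F)[OH:2]`. Taken from left to right as drawn, the one reaction is an uncatalysed transfer of two hydrogens from an alcohol to a carbonyl group and so is the other.

The single change between the two structures is the group on C1: the 1,3-dioxolan-2-yl member carries there a five-membered ring of three carbons and two oxygens, the ethyl member an ethyl group. On the left-hand side of each reaction stand ethanol, with H3 on O3 and H6 on C6, and a ketone, whose carbonyl carbon C1 is double-bonded to O2. On the right-hand side stand acetaldehyde and a secondary alcohol, in which C1 bears the former H6 and O2 bears the former H3. In both members, H6-C1 and H3-O2 are new bonds on the right-hand side, and H6-C6 and O3-H3 are gone. C6-O3 rises to a double bond, and C1-O2 drops to a single bond. The varied group stands on C1 on both sides, directly on an atom whose bonds change. In the 1,3-dioxolan-2-yl member it is attached through the ring carbon between the two ring oxygens, which lie two bonds from C1. In the ethyl member it is attached through a methylene carbon, with the methyl carbon two bonds from C1.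

Which member has the lower, that is the more negative, reaction energy is said only for differences above 1.0 kcal/mol; the reaction energies compared are electronic ones, for the gas phase; at neither level is a structure relaxed again: reactants and products stand as optimised at B3LYP-D3(BJ)/def2-SVP; both reaction energies are defined alike: the difference between the separate, relaxed molecules of the two sides, with the left-hand side subtracted. For the reaction energy at B3LYP-D3(BJ)/def2-SVP the calculation returns -12.5 kcal/mol for the 1,3-dioxolan-2-yl member and -5.0 kcal/mol for the ethyl member; the difference comes to 7.5 kcal/mol, and the lower value belongs to the 1,3-dioxolan-2-yl member. At B3LYP-D3(BJ)/def2-TZVP, -11.0 kcal/mol is computed as the reaction energy of the 1,3-dioxolan-2-yl member, -4.3 kcal/mol as that of the ethyl member, so that the 1,3-dioxolan-2-yl member lies 6.7 kcal/mol lower. On paper, the ethyl member's reaction forwards and the 1,3-dioxolan-2-yl member's backwards add up to an exchange, whose energy is the ethyl member's reaction energy less the 1,3-dioxolan-2-yl member's. The 1,3-dioxolan-2-yl member's reaction energy shifts by +1.5 kcal/mol between B3LYP-D3(BJ)/def2-SVP and B3LYP-D3(BJ)/def2-TZVP; the ethyl member's shifts by +0.7 kcal/mol; the difference between the two changes by 0.8 kcal/mol, from +7.5 kcal/mol to +6.7 kcal/mol. In this class, where 249 pairs of 225 reactions are counted, by size, reaction energies shift by 1.0 kcal/mol in the median and differences change by 0.4 kcal/mol; eight in ten differences change by no more than 0.8 kcal/mol; a lower member can be named at B3LYP-D3(BJ)/def2-SVP in 157 pairs: at B3LYP-D3(BJ)/def2-TZVP the same member is lower in 146, the other in none, and the call is too close in 11; this pair was itself counted. For one more pair from the class, no correction is applied: the difference at B3LYP-D3(BJ)/def2-SVP is taken over at B3LYP-D3(BJ)/def2-TZVP, and eight times out of ten that misses by 0.8 kcal/mol or less; in 146 of the 157 ranked pairs the lower member stays the same; single reaction energies are shifted at least twice as much, 1.0 kcal/mol against 0.4 kcal/mol in the median; agreement between the two settings is counted; the accuracy of either level is a separate matter. For this pair the rule is off by 0.8 kcal/mol, a miss within the 0.8 kcal/mol that covers eight pairs in ten; and the 1,3-dioxolan-2-yl member keeps the lower reaction energy from B3LYP-D3(BJ)/def2-SVP to B3LYP-D3(BJ)/def2-TZVP.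

How often such an estimate holds was counted on some computed cases of the class; for further cases it may hold less often.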